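A: At the saddle point of this step, has the old carbon-oxygen bond gone further than the new carbon-sulfur bond has come?

B: Draw it out for me.

A: The step as drawn is `C[S@@:6](=O)[O:7][CH2:1][C:2](c1ccccn1)=[CH2:5]>>C[S@:6](=O)([CH2:5][C:2](c1ccccn1)=[CH2:1])=[O:7]`

B: What do we call it?

A: As drawn, from left to right, this step is a [2,3] rearrangement of an allyl sulfinate to an allyl sulfone.

B: What must change, reading the drawing alone?

A: C5-S6 forms and C1-O7 breaks. C2-C1 rises to a double bond, C5-C2 drops to a single bond, and O7-S6 rises to a double bond.

B: What sits on the reacting atoms?

A: S6 carries a methyl group and a doubly bonded oxygen on both sides of the arrow. C2 carries the pyridine ring, joined through the ring carbon next to nitrogen. C1 and C5 are the two methylene ends of the allyl unit. The point of attachment thus moves from C1 on oxygen to C5 on sulfur.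

B: How long are the two bonds at the saddle point?

A: The reacting atoms C1, C2, C5, S6 and O7 form a ring of five atoms at the transition state. The optimised structure there has 2.52 Å for C5-S6 and 2.07 Å for C1-O7 at the transition state. At the ends of the path stand C1-O7 at 1.44 Å at the reactant end of the path and C5-S6 at 1.83 Å at the product end of the path.

B: How far has each bond come in terms of order?

A: Bond orders are Wiberg bond orders in the IAO basis and charges are IAO charges, at B3LYP-D3(BJ)/def2-SVP. C1-O7 has made 63% of its change in bond order at the transition state, and C5-S6 has made 32% of its change in bond order.

B: Which of the two changes comes first along the path?

A: Along the path C1-O7 changes before C5-S6. The saddle point has a single imaginary frequency of 334i cm-1, and of the stretching of the two forming and breaking bonds in the imaginary mode, C1-O7 makes up 84%.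

B: Where does the transition state lie between reactant and product, and does the path stop on the way?

A: On average the two forming and breaking bonds stand at 47% of their change in bond order at the transition state, and this is a central transition state. The path runs in one stage.

B: Does charge gather on O7 as C1-O7 stretches, and what happens at S6?

A: O7 has a charge of -0.58 e on O7 at the reactant end of the path and a charge of -0.77 e on O7 at the transition state. S6 shows a charge of 1.24 e on S6 at the reactant end of the path and a charge of 1.45 e on S6 at the transition state.

B: How high is the climb, then?

A: Unless the sentence names something else, read every energy as electronic energy at ωB97M-V/def2-TZVP on geometries from B3LYP-D3(BJ)/def2-SVP in the gas phase and every barrier as measured from the reactant at its lowest located minimum. In the calculation the climb comes out as a barrier of 36.4 kcal/mol above the reactant at its lowest located minimum, in electronic energy at ωB97M-V/def2-TZVP//B3LYP-D3(BJ)/def2-SVP in the gas phase.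

B: And where does the step end?

A: The computed step ends with a -13.1 kcal/mol reaction energy between the reactant and the product, each at its lowest located minimum, in electronic energy at ωB97M-V/def2-TZVP//B3LYP-D3(BJ)/def2-SVP in the gas phase.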